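Which bonds change in `C[S@:3]([CH2:1][CH3:8])=[N:7]S(=O)(=O)c1ccccc1F>>[CH2:8]=[CH2:1].C[S:3][NH:7]S(=O)(=O)c1ccccc1F`, and how do its two sides compare?

H8-N7 is the bond to make; H8-C8 and C1-S3 are the bonds to break. The step drawn here, read from left to right, is a syn elimination of a sulfilimine over five centres, the nitrogen taking the beta hydrogen, giving an alkene and a sulfenamide.

Start on the left, with the one reactant, `[CH3:8][CH2:1][S@@:3](C)=[N:7]S(=O)(=O)c1ccccc1F`. Its sulfur, S3, has three partners: a methyl group, an ethyl group attached through C1, and N7, which is joined to it by a double bond. Within the ethyl group, C1 is the methylene carbon and C8 the methyl end, and H8 is one of the three hydrogens on C8. N7 carries no hydrogen on this side. Its other partner is the sulfur of a sulfonyl group, which is attached to a benzene ring with a fluorine on the ring carbon next to the point of attachment. S3 is drawn as a stereocentre.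

On the right stand two molecules. One is ethene, `[CH2:8]=[CH2:1]`, built from C8 and C1 and the hydrogens they keep: C8-C1 rises to a double bond. The other is the sulfenamide, `C[S:3][NH:7]S(=O)(=O)c1ccccc1F`. H8 passes from C8 to N7, and N7 here carries H8, S3 and the sulfonyl group. S3 has two partners on this side, the methyl group and N7, and the link between sulfur and nitrogen is drawn as a single bond, with no stereocentre marked at S3.

All energies are electronic energies in the gas phase; a reaction energy is the difference between the separate, relaxed molecules of the two sides; both levels are run on one set of geometries, from B3LYP-D3(BJ)/def2-SVP. The reaction energy of this step is -3.8 kcal/mol at B3LYP/def2-SVP, 2.4 kcal/mol at B3LYP-D3(BJ)/def2-SVP, a shift of +6.2 kcal/mol; the reaction energy's sign turns between the two levels. For this class (39 counted steps), the median shift is +6.6 kcal/mol, with eight of ten between +5.8 kcal/mol and +9.8 kcal/mol; this step, one of those counted, lies inside that span. As to a further step of the class, add 6.6 kcal/mol to the value at B3LYP/def2-SVP, and the result estimates its reaction energy at B3LYP-D3(BJ)/def2-SVP; the margin is 3.2 kcal/mol, as far as that span reaches from the median; it is the shift's spread that the margin measures: how near either level comes to the true value is another matter. This step by the rule: -3.8 kcal/mol plus 6.6 kcal/mol comes to 2.8 kcal/mol; at B3LYP-D3(BJ)/def2-SVP the calculation gives 2.4 kcal/mol, 0.4 kcal/mol away, inside the margin.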